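`CC(C)(C(F)(F)F)[C:3]#[CH:2].C1CO[BH:7]O1`

Notes for later, so I can rebuild this step from the drawing alone. Bonds to account for: C3-B7 forms, C2-H7 forms, B7-H7 breaks. That is two new bonds and one broken bond, spread over four named atoms: C3, C2, B7 and H7. The reaction as drawn: `CC(C)(C(F)(F)F)[C:3]#[CH:2].C1CO[BH:7]O1>>CC(C)(C(F)(F)F)[C:3](=[CH2:2])[B:7]1OCCO1`

As drawn, from left to right, this step is a hydroboration of an alkyne by a free monomeric borane, boron and hydrogen adding to one side over four centres.

Start with the alkyne, `[CH:2]#[C:3]C(C)(C)C(F)(F)F`. C2 is the terminal alkyne carbon and carries one hydrogen. C3 is the inner alkyne carbon, bonded to a quaternary carbon that holds two methyl groups and a trifluoromethyl group. The partner is `[BH:7]1OCCO1`, a five-membered ring of boron, two oxygens and two carbons. Each ring oxygen is bonded to B7 and to a ring carbon, the two ring carbons are bonded to each other, and B7 bears H7. In the product, `[CH2:2]=[C:3]([B:7]1OCCO1)C(C)(C)C(F)(F)F`, C3 carries the boron ring and the quaternary carbon, and C2 is a methylene end. C3-C2 is drawn triple on the left and double on the right. The ring stays intact, and the methyl and trifluoromethyl groups stand on the quaternary carbon on both sides of the drawing.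

For these notes, energies are given in electronic energy at B3LYP-D3(BJ)/def2-SVP in the gas phase, unless something else is named, and a barrier is counted from the complex of the two partners. For the bonds, the bond orders are of Wiberg's kind, in the IAO basis. The path has a single stage.

Where do C3-B7, C2-H7 and B7-H7 stand partway up the climb? 24% into the stretch of the path in which the bonds change, the electronic energy at B3LYP-D3(BJ)/def2-SVP in the gas phase stands at 26.0 kcal/mol above the complex of the two partners; C3-B7 is 2.19 Å long (bond order 0.21), C2-H7 is 2.20 Å long (0.01), B7-H7 is 1.21 Å long (0.90).

Where does the transition state lie? The transition state comes at 53% of the stretch of the path in which the bonds change.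

How high does the calculation put that saddle point? It comes out at a barrier of 34.3 kcal/mol in electronic energy above the complex of the two partners at B3LYP-D3(BJ)/def2-SVP in the gas phase. Beside it stands a barrier of 35.9 kcal/mol in electronic energy above the complex of the two partners at ωB97M-V/def2-TZVP//B3LYP-D3(BJ)/def2-SVP in the gas phase.

Is the transition state early or late, going by the bond changes? Judged by how far the bond changes have come at the transition state, 32% on average (under 40% early, over 60% late), the transition state is early; the per cent of the stretch says where it lies on the way, which is another measure.

Which of the two new bonds, C3-B7 or C2-H7, has come further at the transition state? At the transition state, C2-H7 is less advanced than C3-B7.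

What do C3-B7, C2-H7 and B7-H7 look like at the transition state itself? 53% into the stretch of the path in which the bonds change, the electronic energy at B3LYP-D3(BJ)/def2-SVP in the gas phase stands at 34.3 kcal/mol above the complex of the two partners; C3-B7 is 1.79 Å long (bond order 0.51), C2-H7 is 1.72 Å long (0.16), B7-H7 is 1.27 Å long (0.67).

The point at 53% of that stretch is not the path's end: its energy stands 81.9 kcal/mol above the minimum at the product end of the path. The calculation gives a reaction energy of -47.6 kcal/mol in electronic energy between the minima at the two ends of the path at B3LYP-D3(BJ)/def2-SVP in the gas phase.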